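In `C/[CH:2]=[CH:4]/[CH2:8][SiH2:7]c1cccc(F)c1>>C[C@@H:2]([CH:4]=[CH2:8])[SiH2:7]c1cccc(F)c1`, Si7-C2 forms and Si7-C8 breaks. As drawn, from left to right, this step is a 1,3-silyl shift of an allylsilane.

What is the starting molecule? `C/[CH:2]=[CH:4]/[CH2:8][SiH2:7]c1cccc(F)c1` is a neutral, open-chain allylsilane. It holds a chain of four carbons: a methyl carbon, C2, C4 and C8. C2 and C4 share the double bond, and the methyl group sits on C2. C8 is a methylene group bonded to C4 and to Si7. Across the double bond, the methyl group and C8 are drawn trans.

What does silicon carry besides the chain? Si7 bears two hydrogens and a phenyl ring, and that ring carries one fluorine meta to the ring carbon bonded to Si7. These three substituents stay on Si7 through the step, and no bond of the ring changes.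

What happens along the three reacting carbons? Si7 parts from C8, one end of the allyl unit, and attaches to C2, the other end. C4, the middle carbon, keeps its one hydrogen and has no bond to silicon on either side of the reaction. C8-C4 rises to a double bond, and C4-C2 drops to a single bond. Every hydrogen stays on its atom, and reactant and product have the same formula.

What is new in the product? In `[CH2:8]=[CH:4][C@H:2](C)[SiH2:7]c1cccc(F)c1`, C2 carries Si7, the methyl group, one hydrogen and C4. These are four different substituents, and C2 is a stereocentre drawn with one defined configuration. C8 is now a terminal methylene group, the end of a vinyl group on C2.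

Geometries from B3LYP-D3(BJ)/def2-SVP; on them electronic energies in the gas phase, barriers from the reactant at its lowest located minimum. -2.4 kcal/mol: by so much this step's barrier moves from B3LYP-D3(BJ)/def2-SVP, 51.6 kcal/mol, to ωB97M-V/def2-TZVP, 49.2 kcal/mol. The class's own record, 138 steps computed alike: a median move of -1.5 kcal/mol, eight of ten from -2.7 kcal/mol to 0.0 kcal/mol: this step lies inside that span. The barrier at B3LYP-D3(BJ)/def2-SVP with the class's median added came within 1.5 kcal/mol of the barrier at ωB97M-V/def2-TZVP in eight of ten or more of these steps: allow for as much on a next step of the class. For this step too the sum came within the allowance: 50.1 kcal/mol, 0.9 kcal/mol from its barrier at ωB97M-V/def2-TZVP; with nothing added the two barriers lie 2.4 kcal/mol apart; this step is one of the 138 steps counted.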